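I begin with what goes in. The first reaction puts `CN(C)C[C:5](N)=[O:1]` beside `[H][H]`. The second reaction puts `C[N:7]=[O:4]` beside `[H]/N=[CH:9]/[O:11]C`.

I take the first reaction and read the amide from its left end. A nitrogen holds two methyl groups, which makes that end a tertiary amine. A methylene links the amine to C5. C5 is the carbonyl carbon, with a double bond to O1 and a single bond to an amino group. Beside the amide stands plain hydrogen, Ha joined to Hb. The amine nitrogen and its methyl groups carry no label, so I set them aside.

Now the right side of the first reaction: `CN(C)C[CH:5](N)[OH:1]`. I compare atom by atom. The amine end and the methylene are unchanged. The amino group still sits on C5. C5 now carries Hb. O1 now carries Ha. I commit to the bond list. Ha-Hb breaks. C5-Hb forms. O1-Ha forms. C5-O1 drops to a single bond. Two bonds form and one breaks. All of it sits on C5, O1, Ha and Hb, and at the transition state these reacting atoms form a ring of four atoms. What is new at the end is clear enough. C5 has four single bonds, to the methylene, the amino group, Hb and O1. A hydroxyl group stands where the carbonyl oxygen stood. The carbonyl is gone, and the hydrogen molecule with it.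

Next, the left side of the second reaction. Nitrosomethane is a methyl group on N7, and N7 has a double bond to O4. Beside it stands an imidate. C9 bears one hydrogen, a double bond to a nitrogen with its own hydrogen, and a single bond to O11. O11 carries a methyl group, so the group on C9 is a methoxy group.

The right side of the second reaction is `[H]/N=[CH:9]/[O:4][N:7](C)[O:11]C`. I read it from the imine end. The imine nitrogen and its hydrogen are unchanged, and C9 keeps its own hydrogen. C9 now holds O4. O4 holds N7. N7 holds its methyl group and O11, and O11 still has its methyl group. Now the bond list. C9-O11 breaks. O11-N7 forms. C9-O4 forms. N7-O4 drops to a single bond. Two bonds form and one breaks. All of it sits on N7, O4, C9 and O11, and at the transition state these reacting atoms form a ring of four atoms. The new feature at the end is a chain of oxygen, nitrogen and oxygen, with N7 in the middle. The methoxy group has moved from C9 to N7, and the nitroso group is gone.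

I lay the two bond lists next to each other. Each starts with a double bond to oxygen and ends with a single bond in its place. Each cuts one single bond, and the two ends of the cut bond land on the two ends of that double bond. Now the contrasts. In the first reaction the cut bond joins two hydrogens. In the second reaction it joins carbon to oxygen. The double bond sits on carbon in the first reaction and on nitrogen in the second reaction. The groups around the reacting atoms differ as well: an amide with an amine on one side, an imine with a methoxy group on the other.

Across the two lists, in the first reaction a hydrogen is among the atoms whose bonds form or break, in the second reaction none is; both start from two molecules and end as one; the two are paired because their electronic barriers lie within 5.0 kcal/mol, their heavy atoms within three, they share no molecule and are not of one class.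

Back to the drawings. In the right-hand structure of the first reaction, Hb sits on C5 and Ha sits on O1. In the right-hand structure of the second reaction, the hydrogens on C9 and on the imine nitrogen stand where they stood on the left.

All barriers here stand at ωB97M-V/def2-TZVP on geometries from B3LYP-D3(BJ)/def2-SVP in the gas phase; each barrier is counted from the separated molecules. A frequency calculation at B3LYP-D3(BJ)/def2-SVP gives the zero-point and thermal terms; the temperature is 298.15 K.

The barrier of the first reaction, kind by kind, in kcal/mol: 68.2 (electronic energy), 69.9 (with zero-point energy), 68.2 (enthalpy), 76.9 (free energy, harmonic, 1 atm), 75.0 (free energy, low modes after Grimme, 1 M).

The second reaction's barrier in kcal/mol: electronic energy 67.5; with zero-point energy 67.7; enthalpy 66.9; free energy (harmonic, 1 atm) 80.0; free energy (low modes after Grimme, 1 M) 78.2.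

Moving the standard state from 1 atm to 1 M lowers both free-energy barriers by 1.9 kcal/mol at 298.15 K (RT ln 24.46): in each reaction two molecules become one saddle point. Apart from the standard state, the last step moves the first reaction's barrier by 0.0 and the second's by +0.1 kcal/mol: the low modes' treatment after Grimme.

In electronic energy the two barriers lie within 1.0 kcal/mol of each other; in free energy (low modes after Grimme, 1 M) the second reaction's is the higher by 3.2 kcal/mol. Zero-point energy gives +1.5, the step to enthalpy -0.9, the step to free energy -4.4 and the last step -0.1 kcal/mol to the first reaction's barrier less the second's: in sum -3.9 kcal/mol, from +0.7 kcal/mol in electronic energy to -3.2 kcal/mol in free energy (low modes after Grimme, 1 M); a plus raises the first reaction's barrier against the second's. The largest of the four parts is that of the step to free energy; in 42 of every 100 pairs of this kind (a hydrogen at the changing bonds in one reaction alone; both from two molecules to one) chosen as this one is, computed alike, in which one step leads at all, the same step leads; the step to free energy and zero-point energy pull against each other. From enthalpy to free energy (harmonic, 1 atm) the second reaction's barrier shifts by +13.1 and the first reaction's by +8.7 kcal/mol; 4.4 kcal/mol lies between the two steps, and the higher one is the second reaction's. The first reaction: translation +8.3, rotation +0.9, vibrations -0.5 kcal/mol: together the step of +8.7 kcal/mol from enthalpy to free energy (harmonic, 1 atm). The second reaction: translation +10.6, rotation +5.3, vibrations -2.8 kcal/mol: together the step of +13.1 kcal/mol from enthalpy to free energy (harmonic, 1 atm). From the motion of whole molecules (translation and rotation) come 6.7 kcal/mol between the two steps, and 2.3 kcal/mol of that is taken back by the vibrations; the larger of the two differences comes from the motion of whole molecules in 82 of 100 pairs of this kind in which this step leads. In 67 of 100 pairs of this kind the zero-point step is the lower where a hydrogen is among the atoms whose bonds form or break; in this pair it is the other way round; here every pair of the kind is counted, whichever step leads, and only the two zero-point steps are compared.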